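`COC(=O)C[C:4](=[CH2:2])[CH2:5][S@@:9](C)=[O:6]`

Both reactions share one reacting skeleton. A sulfur atom, S9, carries a methyl group and the oxygen O6 and is bonded to C5; C5 is bonded to C4, and C4 is joined by a double bond to the methylene end C2. The (methoxycarbonyl)methyl member reacts as `COC(=O)C[C:4](=[CH2:2])[CH2:5][S@@:9](C)=[O:6]>>COC(=O)C[C:4]([CH2:2][O:6][S:9]C)=[CH2:5]`, the dimethoxymethyl member as `COC(OC)[C:4](=[CH2:2])[CH2:5][S@@:9](C)=[O:6]>>COC(OC)[C:4]([CH2:2][O:6][S:9]C)=[CH2:5]`. In each, C2-O6 forms and C5-S9 breaks. C4-C5 rises to a double bond, C2-C4 drops to a single bond, and S9-O6 drops to a single bond. At the transition state the reacting atoms C2, C4, C5, S9 and O6 form a ring of five atoms.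

What differs is the group on C4. In one member it is (methoxycarbonyl)methyl, a methylene carrying an ester group; in the other it is dimethoxymethyl, one carbon carrying two methoxy groups. C4 keeps all its neighbours through the step, belongs to the ring, and stands next to both C2 and C5. How high is the barrier in each member? At each transition state, how does the bond being broken stand against the bond being made? Where does each step end?

Throughout, barriers are counted from the reactant at its lowest located minimum; unless something else is named they are given in electronic energy, in the gas phase, at ωB97M-V/def2-TZVP//B3LYP-D3(BJ)/def2-SVP. The calculation finds that from the (methoxycarbonyl)methyl member to the dimethoxymethyl member the barrier in electronic energy above the reactant at its lowest located minimum at ωB97M-V/def2-TZVP//B3LYP-D3(BJ)/def2-SVP in the gas phase goes down by 4.8 kcal/mol, from 29.9 kcal/mol to 25.1 kcal/mol.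

Each transition state can now be read bond by bond. For progress and charge, the bond orders are of Wiberg's kind, in the IAO basis and the charges are IAO charges, at B3LYP-D3(BJ)/def2-SVP. The group on C4 stands beside C5, and the bond to ask about next is C5-S9; then comes C2-O6. How far has C5-S9 come, set against C2-O6, in each member? At the transition state of the (methoxycarbonyl)methyl member, C5-S9 is further along than C2-O6, and at the transition state of the dimethoxymethyl member, C5-S9 is further along than C2-O6. On the remaining measures, the two members are about the same in the mean share of their change in bond order that the two forming and breaking bonds have made, the charge on C2, the charge on C5, the charge on S9, the charge on O6 and the synchronicity, all at the transition state. Along the path, the transition state is central in both members.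

Each step ends at a molecule with O6 bonded to C2 and S9 bonded to O6 and its methyl group, `C=C(COSC)CC(=O)OC` and `C=C(COSC)C(OC)OC`. The reaction energy in electronic energy between the separate, relaxed molecules of the two sides at ωB97M-V/def2-TZVP//B3LYP-D3(BJ)/def2-SVP in the gas phase for the dimethoxymethyl member, 0.7 kcal/mol, is lower than that for the (methoxycarbonyl)methyl member, 2.1 kcal/mol. Taken at the level of the geometries themselves, the barrier in electronic energy above the reactant at its lowest located minimum at B3LYP-D3(BJ)/def2-SVP in the gas phase for the (methoxycarbonyl)methyl member, 15.8 kcal/mol, is higher than that for the dimethoxymethyl member, 12.7 kcal/mol.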